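Read as drawn, the reactant `C[C-:1]=[N+:4]=[C:2](O)[CH2:7][CH2:8]C` holds three cumulated atoms: C1, which bears a methyl group and a formal negative charge; N4, which bears the formal positive charge; and C2, which bears a hydroxyl group. C2 is also bonded to the methylene carbon C7. C7 is bonded to a second methylene carbon, C8, and C8 bears the terminal methyl group. In the product `C/[C:1](=[N:4]/[C:2](O)=[CH2:7])[CH2:8]C` both formal charges are gone, and the ethyl group that begins at C8 sits on C1.

Setting the two drawings side by side gives the list of changes. C8-C7 breaks. C8-C1 forms. C2-C7 rises to a double bond, which leaves C7 as a terminal methylene group next to the hydroxyl-bearing carbon. C2-N4 drops to a single bond. The reacting atoms C1, N4, C2, C7 and C8 make up a ring of five atoms at the transition state, so the ethyl group is handed from one carbon to another within one molecule.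

What would one expect from the structures alone? The forecaster reasoned that the loss of both formal charges and the conjugated product should give a strong driving force. It reasoned that this should keep the barrier below the values it thought usual for alkyl shifts. Against that, the forecaster thought that bending the cumulated unit into a five-membered ring would cost energy, and that the migrating carbon would have to take up a partly five-coordinate arrangement. Both partial bonds were expected to be long, with the new contact to C1 expected to be the longer of the two. The forecaster judged the cleavage at C7 to be the more advanced change, since it thought that the hydroxyl group would help the new double bond to build up.

The geometry of the saddle point comes next: C8-C1 at the transition state, 2.42 Å, is longer than C8-C7, 2.19 Å. On the breaking bond, the blind forecast of 2.10 Å for C8-C7 at the transition state was 0.09 Å too short, which counts as a hit. On the forming bond, the forecast of 2.25 Å for C8-C1 was 0.17 Å too short.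

Lengths alone do not say how far a bond has changed, and a definition is needed here: by bond order is meant the Wiberg bond order in the IAO basis, by charge the IAO charge, at B3LYP-D3(BJ)/def2-SVP on the data set's geometries. The calculation gives a bond order of 0.47 for C8-C7 at the transition state and a bond order of 0.39 for C8-C1. The two bonds that only change in order show a bond order of 1.37 for C2-C7 and a bond order of 1.30 for C2-N4. As shares of the whole change, C8-C7 has made 54% of its change in bond order, and C8-C1 has made 39% of its change in bond order. On the comparison of the two: the blind forecast that C8-C7 would be further along than C8-C1 at the transition state has the numbers leaning in its favour: they put C8-C7 ahead, though not by enough on every measure for a firm call. For the pair as a whole, the two forming and breaking bonds have made 47% of their change in bond order on average at the transition state, and the transition state is central.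

Where does the charge sit on the three carbons that exchange the ethyl group? The calculation places 0.02 e on C1 at the transition state, -0.25 e on C8 and -0.33 e on C7.

The energies need their convention: barriers are counted from the reactant as the data set optimised it on its own; unless something else is named they are given in electronic energy, in the gas phase, at B3LYP-D3/TZVP. The RGD1 data set gives the energies, at B3LYP-D3/TZVP; ours, on the set's geometries, are the bond orders and charges, at B3LYP-D3(BJ)/def2-SVP; the set assigned the saddle point to this reaction with a trained classifier, and it reports no path followed from it at a DFT level. The data set lists this step in the opposite direction: the side told here as the reactant is the one that it lists as the product, and the barrier told here is counted from the data set's own energies of the saddle point and of that side.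

How high is the barrier? The calculation gives a barrier in electronic energy at B3LYP-D3/TZVP in the gas phase (above the reactant as the data set optimised it on its own) that comes to 56.7 kcal/mol. On this quantity, the blind forecast of 30.0 kcal/mol for the barrier in electronic energy at B3LYP-D3/TZVP in the gas phase (above the reactant as the data set optimised it on its own) was 26.7 kcal/mol too low. For the two sides of the step the calculation gives a -28.0 kcal/mol reaction energy in electronic energy at B3LYP-D3/TZVP in the gas phase (between the molecules of the two sides, each as the data set optimised it on its own). The way back from the product has a reverse barrier of 84.7 kcal/mol in electronic energy at B3LYP-D3/TZVP in the gas phase (above the product as the data set optimised it on its own).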